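Two bonds have to be made in `C=CC[N+:2](=[CH2:7])[O-:5].CC(=O)N[CH:8]=[CH2:1]>>C=CC[N:2]1[CH2:7][CH2:1][C@@H:8](NC(C)=O)[O:5]1`: C7-C1 and O5-C8. None has to break as drawn. C7-N2 drops to a single bond, and C1-C8 drops to a single bond.

What does each partner bring to these changes? One partner is `C=CC[N+:2](=[CH2:7])[O-:5]`. Its nitrogen N2 carries a formal positive charge, a double bond to the methylene carbon C7, a single bond to the oxygen O5 and an allyl group. O5 carries a formal negative charge. The other partner is `CC(=O)N[CH:8]=[CH2:1]`. Here C1 is the terminal methylene carbon and C8 is the carbon that bears the amide nitrogen, and the two are joined by a double bond. The acetyl group sits on that amide nitrogen, which still has its hydrogen.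

Which ends pair up? C7 joins C1, the two methylene carbons, and O5 joins C8, the carbon with the amide nitrogen on it. N2 already links C7 and O5, so a ring closes. The product `C=CC[N:2]1[CH2:7][CH2:1][C@@H:8](NC(C)=O)[O:5]1` holds a ring of five atoms, running N2, C7, C1, C8, O5 and back to N2. The allyl group stays on N2, with its own carbon-carbon double bond as drawn on both sides of the arrow. The acetamide group stays on C8, which is drawn as a stereocentre. The formal charges on N2 and O5 are gone from the product.

What shape does the step pass through? At the transition state the reacting atoms form a ring of five atoms, and the shape is exo. C7-C1 and O5-C8 form in the same step.

What does it cost to reach this saddle point?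

No structure was relaxed in a solvent: each number there rests on single points at the gas-phase geometries and is set against the gas phase; energies are electronic, at B3LYP-D3(BJ)/def2-SVP, the barrier counted from the complex of the two partners; 0.5 kcal/mol or less counts as about the same.

The calculation gives this step a barrier of 16.7 kcal/mol in the gas phase.

With the conductor-like model, acetonitrile lowers the barrier by 0.3 kcal/mol; toluene lowers it by 0.2 kcal/mol: both count as about the same as in the gas phase.

With SMD, acetonitrile lowers the barrier by 0.4 kcal/mol; toluene lowers it by 0.3 kcal/mol: both count as about the same as in the gas phase.

For each solvent the two continuum models, the conductor-like one and SMD, give barriers within 0.5 kcal/mol of each other.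

The charges are IAO charges.

The labelled atoms as drawn are the nitrogen N2, the oxygen O5 and the methylene carbon C7 of one partner, and the carbons C1 and C8 of the other: C7-C1 and O5-C8 are the new bonds at them, and C7-N2 and C1-C8 each drop to a single bond.

Signs aside, the labelled atoms bear 0.25 e less charge at the transition state than at the reactant end of the path.

Of every 100 steps computed alike whose labelled atoms bear over 0.10 e less charge, signs aside, at the transition state, acetonitrile in the conductor-like model lowers the barrier in 31, leaves it about the same in 36 and raises it in 33: this step is one of the 36 with about the same barrier; in SMD acetonitrile leaves this step's barrier about the same.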